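`CC[c:9]1o[cH:8][cH:7][cH:2]1.N#C/[CH:6]=[CH:3]/Cl`

Same in both reactions: the partner `N#C/[CH:6]=[CH:3]/Cl` with its cyano group on C6 and its chlorine on C3, the five-membered furan ring with oxygen between C9 and C8, and the list of bonds that change. C9-C6 and C8-C3 form, two new bonds. C6-C3 drops to a single bond, C9-C2 and C7-C8 drop to single bonds, and C2-C7 rises to a double bond. The reacting atoms form a ring of six atoms at the transition state, endo in both.

What changes is the group on C9: ethyl in `CC[c:9]1[cH:2][cH:7][cH:8]o1`, chloro in `Cl[c:9]1[cH:2][cH:7][cH:8]o1`. C9 is a reacting atom, one end of the new C9-C6 bond. The group stands directly on an atom that takes up a bond. C8, the other furan carbon that takes up a bond, carries hydrogen in both.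

Open questions for later me. Which way does the barrier move when ethyl gives way to chloro? At the transition state, what happens at C9 itself, what at C6 across the new bond, and what at C8 and C3 at the far end? Where does each reaction end up?

Barrier first. Energies are given in electronic energy at ωB97M-V/def2-TZVP//B3LYP-D3(BJ)/def2-SVP in the gas phase, unless something else is named, and a barrier is counted from the separated molecules. For the swap of this one group, from the ethyl member to the chloro member the barrier in electronic energy above the separated molecules at ωB97M-V/def2-TZVP//B3LYP-D3(BJ)/def2-SVP in the gas phase goes up by 2.0 kcal/mol, from 18.0 kcal/mol to 20.0 kcal/mol.

Now the two transition states side by side, starting at the atom that carries the group. By bond order is meant the Wiberg bond order in the IAO basis, by charge the IAO charge, at B3LYP-D3(BJ)/def2-SVP. The charge on C9 at the transition state of the chloro member, 0.17 e, is more negative than that at the transition state of the ethyl member, 0.23 e. Across the new bond from C9, the calculation has C6 with a charge of -0.25 e at the transition state of the ethyl member and C6 with a charge of -0.23 e at the transition state of the chloro member.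

Which of C9-C6 and C8-C3 has come further in the ethyl transition state? C8-C3 is further along than C9-C6 at the transition state of the ethyl member.

Next, the far end of the step and the two forming bonds as a pair: the two members are about the same in the mean share of their change in bond order that the two forming bonds have made, the charge on C8, the charge on C3 and the synchronicity, all at the transition state. As for the place on the path, the transition state is central in both members.

Where does the step end? The reaction energy in electronic energy between the separate, relaxed molecules of the two sides at ωB97M-V/def2-TZVP//B3LYP-D3(BJ)/def2-SVP in the gas phase for the ethyl member, -16.5 kcal/mol, and that for the chloro member, -16.4 kcal/mol, are about the same.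

Finally, the barriers once again: the barrier in electronic energy above the separated molecules at B3LYP-D3(BJ)/def2-SVP in the gas phase for the ethyl member, 15.1 kcal/mol, is lower than that for the chloro member, 16.7 kcal/mol.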